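`Fc1ccc([C@H:1]([CH2:5][CH:4]=[CH2:2])[CH:8]=[CH2:9])cc1`

The ring in which the bonds change consists, at the saddle point, of the six atoms C1, C5, C4, C2, C9 and C8, taken in that sequence, and its shape there is a chair; the step is drawn as `Fc1ccc([C@H:1]([CH2:5][CH:4]=[CH2:2])[CH:8]=[CH2:9])cc1>>Fc1ccc(/[CH:1]=[CH:8]\[CH2:9][CH2:2][CH:4]=[CH2:5])cc1`.

Read from the left of the arrow, the reactant is a diene built around one carbon. C1 carries a hydrogen, a para-fluorophenyl group, a vinyl group made of C8 and C9, and an allyl group made of C5, C4 and C2. Its four substituents differ, and the structure as drawn fixes C1 as a stereocentre. Traced from one end, the carbon chain runs C2, C4, C5, C1, C8, C9, with a double bond at each end and C5-C1 as the single bond in its middle. C2 and C9 are the two methylene ends of that chain. A new bond between them, C2-C9, forms in this step, and C5-C1 breaks in the same step. C2-C4 drops to a single bond, C8-C9 drops to a single bond, C4-C5 rises to a double bond, and C1-C8 rises to a double bond. So one bond forms, one breaks, and both double bonds of the diene stand in new places.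

The right of the arrow shows the result. In the product C1 is an alkene carbon with one hydrogen and the aryl group, and the stereocentre of the reactant is gone. The aryl group and C9 stand cis across C1-C8 as drawn. C9 and C2 are now neighbouring methylene carbons, and C5 is the methylene end of a terminal alkene. The aryl ring and its fluorine hold none of the bonds that change.

Energies are electronic, at B3LYP-D3(BJ)/def2-SVP; the barrier is counted from the minimum at the reactant end of the path; each number in a solvent rests on single points at the gas-phase geometries and is set against the gas phase; 0.5 kcal/mol or less counts as about the same. The saddle point in question is the chair in which C2-C9 forms and C5-C1 breaks. For this chair the calculation finds a barrier of 31.5 kcal/mol in the gas phase. With the conductor-like model, acetonitrile lowers the barrier by 0.2 kcal/mol; toluene lowers it by 0.1 kcal/mol: both count as about the same as in the gas phase. With SMD, acetonitrile lowers the barrier by 0.6 kcal/mol; toluene lowers it by 0.4 kcal/mol: the second counts as about the same as in the gas phase. Which of the two continuum models is used, the conductor-like one or SMD, moves the barrier by no more than 0.5 kcal/mol for either solvent. Of the six ring carbons, C1 is the one that bears the aryl group. The charges are IAO charges. The labelled atoms are the six carbons C1, C2, C4, C5, C8 and C9 as drawn, at which C2-C9 forms, C5-C1 breaks, C4-C5 and C1-C8 rise to double bonds, and C2-C4 and C8-C9 drop to single bonds. At the transition state the labelled atoms bear about as much charge, signs aside, as at the reactant end of the path. Take 100 steps computed alike whose labelled atoms bear about as much charge, signs aside, at the transition state: acetonitrile in the conductor-like model lowers the barrier in 48 of them, leaves it about the same in 35 and raises it in 17; this step is among the 35 with about the same barrier; in SMD acetonitrile lowers this step's barrier. B3LYP-D3(BJ)/def2-SVP puts this step's gas-phase barrier too low: on the same geometries ωB97M-V/def2-TZVP gives 38.5 kcal/mol.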